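The bonds to be broken in `C[C:6]1=[CH:5][CH2:10][S:4](=O)(=O)[CH2:3][CH:7]=[C:9]1c1ncco1>>C/[C:6]([CH:5]=[CH2:10])=[C:9](\c1ncco1)[CH:7]=[CH2:3].O=[S:4]=O` are C10-S4 and C3-S4, the two links that hold the sulfur atom S4 in its ring. As drawn, from left to right, this step is a cheletropic loss of sulfur dioxide from a 2,7-dihydrothiepine 1,1-dioxide to a hexa-1,3,5-triene whose middle double bond is cis along the chain. In the triene that forms, the chain runs cis through the middle double bond, so the two other groups on that bond, one of them a methyl group, stand cis to each other; whether the bond is labelled E or Z depends only on the priority ranks of its groups.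

The reactant `C[C:6]1=[CH:5][CH2:10][S:4](=O)(=O)[CH2:3][CH:7]=[C:9]1c1ncco1` is a seven-membered ring, read from S4 through C10, C5, C6, C9, C7 and C3 and back to S4. S4 carries two oxo oxygen atoms and stands between two methylene carbons, C10 and C3. The ring double bonds are C5-C6 and C9-C7, and the single bond C6-C9 joins them. C5 and C7 each bear one hydrogen atom. C6 bears a methyl group, and C9 bears an oxazole ring, attached through the carbon that lies between the ring's nitrogen and oxygen atoms.

When C10-S4 and C3-S4 break, S4 leaves with its two oxygen atoms as sulfur dioxide, `O=S=O`. C10-C5 rises to a double bond, as does C7-C3, and C6-C9 rises to a double bond as well. C5-C6 drops to a single bond, as does C9-C7. In the open chain `[CH2:10]=[CH:5]/[C:6](C)=[C:9](\[CH:7]=[CH2:3])c1ncco1`, C10 and C3 are terminal methylene ends, and the methyl group and the oxazole ring stand on the new middle double bond.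

The two barriers told here count from the reactant at its lowest located minimum; in this class one molecule passes through the saddle point; all at B3LYP-D3(BJ)/def2-SVP in the gas phase, the geometries and harmonic frequencies too. Zero-point energy is what a molecule's vibrations keep at absolute zero; a barrier takes in its change from starting point to saddle point. With zero-point energy the barrier of this step reads 19.7 kcal/mol, in electronic energy 22.7 kcal/mol: they differ by the correction, -3.0 kcal/mol. 109 of this class's steps give a median correction of -2.7 kcal/mol; their middle four fifths span -3.0 kcal/mol to -2.5 kcal/mol; the step told here lies at the lower end of that range. For a further step of the class: its electronic barrier less 2.7 kcal/mol, margin 0.3 kcal/mol: enough in at least four of five counted steps. Here: 22.7 kcal/mol less 2.7 kcal/mol leaves 20.0 kcal/mol, against 19.7 kcal/mol computed: 0.3 kcal/mol apart, inside the margin. On the same geometries the more reliable ωB97M-V/def2-TZVP gives this step an electronic barrier of 40.0 kcal/mol.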